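Let me start with the drawing. My starting structure is `[CH2:7]=[CH:2][O:8][CH2:4]/[CH:1]=[CH:5]/c1ccccc1F`. C5 carries the ortho-fluorophenyl ring and one hydrogen. C5 is double-bonded to C1, and that double bond is drawn trans. C1 is joined to the methylene carbon C4. C4 is tied to the oxygen O8. O8 is joined to C2 on its other side. C2 is double-bonded to the terminal methylene carbon C7. So the six-atom chain has C5 at one end and C7 at the other. The aryl ring sits directly on a reacting atom. The fluorine stands on that ring, next to the carbon bonded to C5.

What must change? C7-C5 forms. O8-C4 breaks. C2-O8 rises to a double bond, and C4-C1 rises to a double bond. C7-C2 drops to a single bond, and C1-C5 drops to a single bond. The whole change is `Fc1ccccc1/[CH:5]=[CH:1]/[CH2:4][O:8][CH:2]=[CH2:7]>>Fc1ccccc1[C@H:5]([CH2:7][CH:2]=[O:8])[CH:1]=[CH2:4]`.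

Now the fork. Both paths change the same bonds. The six reacting atoms make a ring at the transition state, and the paths go by the shape of that ring: boat and chair. The boat path gives `[CH2:4]=[CH:1][C@@H:5]([CH2:7][CH:2]=[O:8])c1ccccc1F`. The chair path gives `[CH2:4]=[CH:1][C@H:5]([CH2:7][CH:2]=[O:8])c1ccccc1F`. These two products are mirror images, but the hand drawn at C5 is arbitrary: the reactant is achiral, so each path gives both enantiomers.

What would one expect from the structures alone? The forecaster reasoned that a chair would stagger all its partly formed and partly broken bonds. It thought that a boat would eclipse the two flanking fragments across the ring. It reasoned that the aryl group at C5 would sit less comfortably in a boat. The fluorine was thought to be too remote from the reacting atoms to shift the preference. It judged that nothing in this open chain would force the boat. The forecaster expected that the chair transition state would lie clearly below the boat, by a gap of the usual size for an open-chain substrate with one substituent.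

What follows is electronic energy at ωB97M-V/def2-TZVP on geometries from B3LYP-D3(BJ)/def2-SVP in the gas phase wherever nothing else is named, with each barrier counted from the reactant at its lowest located minimum. On the order of the two paths, the blind forecast that the chair path would have the lower barrier holds: the barrier in electronic energy above the reactant at its lowest located minimum at ωB97M-V/def2-TZVP//B3LYP-D3(BJ)/def2-SVP in the gas phase on the boat path, 37.6 kcal/mol, is higher than that on the chair path, 33.2 kcal/mol. The blind forecast of 4.0 kcal/mol for the gap by which the chair path would lie below the other, both barriers taken in electronic energy above the reactant at its lowest located minimum at ωB97M-V/def2-TZVP//B3LYP-D3(BJ)/def2-SVP in the gas phase, came out 0.4 kcal/mol too small, which counts as a hit.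

I have both heights now. Next I follow each path to its saddle point. Bond orders are Wiberg bond orders in the IAO basis and charges are IAO charges, at B3LYP-D3(BJ)/def2-SVP. I take the boat first: its transition state has 2.47 Å for C7-C5 and 2.06 Å for O8-C4 at the boat transition state. Reading the two bonds against each other, at the boat transition state, C7-C5 is less advanced than O8-C4. Now the chair, where I find 2.39 Å for C7-C5 and 1.99 Å for O8-C4 at the chair transition state. At the chair transition state, O8-C4 is further along than C7-C5. I also check where each saddle point stands along its path: the transition state is central in both paths.

Time to commit to a verdict. The chair path is favoured over the boat path, of the paths computed. In the calculation, the barrier in electronic energy above the reactant at its lowest located minimum at ωB97M-V/def2-TZVP//B3LYP-D3(BJ)/def2-SVP in the gas phase of the boat path lies 4.4 kcal/mol above that of the chair path. A second pair of barriers belongs here: the barrier in electronic energy above the reactant at its lowest located minimum at B3LYP-D3(BJ)/def2-SVP in the gas phase on the chair path, 28.1 kcal/mol, is lower than that on the boat path, 31.1 kcal/mol.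

The two products come next: the reaction energy in electronic energy between the separate, relaxed molecules of the two sides at ωB97M-V/def2-TZVP//B3LYP-D3(BJ)/def2-SVP in the gas phase on the chair path, -14.6 kcal/mol, and that on the boat path, -14.6 kcal/mol, are about the same. Then the charges. The two paths are about the same in the charge on C7, the charge on O8, the charge on C4 and the charge on C5, all at the transition state.

I turn to the distances. For the breaking bond, O8-C4 at the boat transition state, 2.06 Å, is longer than that bond at the chair transition state, 1.99 Å. For the forming bond, C7-C5 at the boat transition state, 2.47 Å, is longer than that bond at the chair transition state, 2.39 Å.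

And the C7-C5 distance at the transition state: does it go along with the barrier here?

In this pair the lower barrier in electronic energy above the reactant at its lowest located minimum at ωB97M-V/def2-TZVP//B3LYP-D3(BJ)/def2-SVP in the gas phase goes with the shorter C7-C5 distance at the transition state.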